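`[OH:6][C:3]1([CH2:2][CH2:1][CH2:8][CH2:7][CH2:4]1)[c:5]1nnn(-c2cc3c(cc2)c(=O)c(C(=O)OCC)cn3CC)c1`

The part that moves is the saturated carbocycle C3-C2-C1-C8-C7-C4, which hangs by C3 from the triazole of this quinolone ester: `[OH:6][C:3]1([CH2:2][CH2:1][CH2:8][CH2:7][CH2:4]1)[c:5]1nnn(-c2cc3c(cc2)c(=O)c(C(=O)OCC)cn3CC)c1`. The motion is a cyclohexane ring moving out of its chair. The ring atoms C2, C1, C8, C7 and C4 are methylene groups, and C3 alone carries substituents, the triazole through C5 and the hydroxyl oxygen O6. In the chair, C5 on C3 is equatorial and O6 on C3 is axial. Whether this chair is the lower of the two was not computed. A neural network potential named OrbMol v2 supplied structures and energies.

Looking only at the drawing, the forecaster noted that C3 was the sole substituted ring position and took unsubstituted cyclohexane as the baseline. The quinolone portion lay far away and was treated as a spectator, one that at most altered the polarity of the triazole a little. The forecaster reasoned that O6, sitting axial in the chair, had mild contacts with the axial hydrogens on C1 and C7, and that distorting the ring would ease them a little. The geminal pair was also thought, mistakenly, to favour a slightly widened angle at C3, which would have suited the flatter region around the transition state and trimmed the barrier a touch; such a pair in fact tends to narrow the ring angle at its carbon slightly. A weak contact from the hydroxyl hydrogen to the adjacent triazole nitrogen depended only on rotation about the bond from C3 to C5, and the forecaster judged that it would survive along the path and largely cancel between start and end. The triazole could also turn aside from new flagpole-like contacts, and the twist-boat could place C3 where both groups were comfortable. On these grounds the forecaster settled on values a little below those of the parent ring, for both the barrier and the end state.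

The calculation then traced the path itself. The potential was trained to match ωB97M-V/def2-TZVPD. The two minima are a chair and a twist-boat. Barriers count from the starting minimum, in gas-phase electronic energy. The ring makes a climb of 11.1 kcal/mol to the saddle point. One starting conformer stands behind the barrier. On the barrier the forecaster gave 10.2 kcal/mol, which is 0.9 kcal/mol too low. The second minimum sits 6.3 kcal/mol above the first. For end minus start the guess stood at 5.2 kcal/mol, 1.1 kcal/mol too low. The twist-boat faces a barrier of 4.8 kcal/mol for the way back. At the saddle point the total pucker of the ring comes to 0.57 Å; it is 0.57 Å in the chair and 0.77 Å in the twist-boat. Other ways out of this chair, and the other chair, were not computed.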